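`CCC(=O)[N-:6][N+:5](C)=[CH2:9].C[C:1]#[CH:2]`

What does putting a methylthio group in place of the methyl group on C1 do to the barrier of this cycloaddition, and what differs at the transition state?

The dipole `CCC(=O)[N-:6][N+:5](C)=[CH2:9]` carries an acyl group on N6, a methyl group on N5 and two hydrogens on C9. The alkyne `C[C:1]#[CH:2]` has its methyl group on C1 and a hydrogen on C2, and the alkyne `CS[C:1]#[CH:2]` has the methylthio group on C1. The reaction as drawn is `CCC(=O)[N-:6][N+:5](C)=[CH2:9].C[C:1]#[CH:2]>>CCC(=O)[N:6]1[N:5](C)[CH2:9][C:1](C)=[CH:2]1`: C9-C1 forms and N6-C2 forms in the same step. The product `CCC(=O)N1C=C(C)CN1C` contains a five-membered ring, and so does its methylthio counterpart `CCC(=O)N1C=C(SC)CN1C`. The group that is changed stands on an atom that gains a bond.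

From the structures alone one would expect the methylthio alkyne to have the lower barrier. The forecaster reasoned that the sulfur lone pair would conjugate with the triple bond and lift the occupied pi level of the alkyne beyond what methyl can do. It reasoned that the acyl group on N6 would make the dipole the accepting partner, so a stronger donor on the alkyne should narrow the frontier gap. The forecaster expected the difference to be moderate because neither partner would be strongly activated.

The level is ωB97M-V/def2-TZVP//B3LYP-D3(BJ)/def2-SVP in the gas phase, the energies are given in electronic energy and a barrier is counted from the separated molecules, unless something else is named. The blind forecast that the methylthio member would have the lower barrier holds: the barrier in electronic energy above the separated molecules at ωB97M-V/def2-TZVP//B3LYP-D3(BJ)/def2-SVP in the gas phase for the methylthio member, 9.9 kcal/mol, is lower than that for the methyl member, 15.1 kcal/mol. In the calculation, the barrier in electronic energy above the separated molecules at ωB97M-V/def2-TZVP//B3LYP-D3(BJ)/def2-SVP in the gas phase of the methylthio member lies 5.2 kcal/mol below that of the methyl member. On the size of that gap, the blind forecast of 2.0 kcal/mol for the gap by which the methylthio member would lie below the other, both barriers taken in electronic energy above the separated molecules at ωB97M-V/def2-TZVP//B3LYP-D3(BJ)/def2-SVP in the gas phase, came out 3.2 kcal/mol too small.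

Now the transition states of the two members. The group stands on C1. The bond to ask about next is C9-C1. C9-C1 at the transition state of the methyl member, 2.25 Å, is shorter than that bond at the transition state of the methylthio member, 2.36 Å. On the side of C2, the bond in question is N6-C2. N6-C2 at the transition state of the methylthio member, 2.23 Å, is shorter than that bond at the transition state of the methyl member, 2.28 Å.

By bond order is meant the Wiberg bond order in the IAO basis, at B3LYP-D3(BJ)/def2-SVP. How far have the two forming bonds come by this point? The mean share of their change in bond order that the two forming bonds have made at the transition state of the methyl member, 25%, and that at the transition state of the methylthio member, 24%, are about the same, and the transition state is early in both members. How evenly do they change? The synchronicity at the transition state of the methylthio member, 0.98, is larger than that at the transition state of the methyl member, 0.86. N6-C2 and C9-C1 are about equally far along at the transition state of the methylthio member.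

Where does the step end? The reaction energy in electronic energy between the separate, relaxed molecules of the two sides at ωB97M-V/def2-TZVP//B3LYP-D3(BJ)/def2-SVP in the gas phase for the methylthio member, -64.9 kcal/mol, is lower than that for the methyl member, -59.6 kcal/mol.

Does the C9-C1 distance at the transition state go along with the barrier here?

In this pair the lower barrier in electronic energy above the separated molecules at ωB97M-V/def2-TZVP//B3LYP-D3(BJ)/def2-SVP in the gas phase goes with the longer C9-C1 distance at the transition state.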